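`CC[N+:5](=[CH2:3])[O-:7].N#CC[CH:4]=[CH2:8]`

Question: across five additions of one alkene in which only the group on N5 changes, how high is each barrier, and which other quantity changes along with it?

Start at the reacting atoms. Every member carries the same unit: a methylene carbon, C3, doubly bonded to a positively charged N5, which also holds a negatively charged O7. The group that varies sits directly on N5, so it stands two bonds from C3 and two bonds from O7. The partner is the same in all five, `[CH2:8]=[CH:4]CC#N`. Its C4 bears a cyano group on a methylene carbon, and its C8 is the terminal methylene of the double bond. For the ethyl member the whole change reads `CC[N+:5](=[CH2:3])[O-:7].N#CC[CH:4]=[CH2:8]>>CC[N:5]1[CH2:3][C@@H:4](CC#N)[CH2:8][O:7]1`.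

Two new bonds appear in every member, C3-C4 and O7-C8. C3-N5 drops to a single bond, and C4-C8 drops to a single bond. N5 and O7 carry no formal charge in the drawn products. The ring in each drawn product has five atoms, in the sequence N5, C3, C4, C8, O7. The cyano-bearing side chain stands on C4, between C3 and C8. C3, C4, C8 and O7 carry the same substituents in all five members, and the whole variation lies outside the new ring, on N5.

Now what differs. In the ethyl member, `[CH2:3]=[N+:5]([O-:7])CC`, the atom on N5 is a methylene carbon that ends in a methyl group. The allyl member, `C=CC[N+:5](=[CH2:3])[O-:7]`, and the (methoxycarbonyl)methyl member, `[CH2:3]=[N+:5]([O-:7])CC(=O)OC`, also have a methylene carbon on N5, and the next carbon along carries a double bond: to carbon in the allyl group, to oxygen in the ester group, which also bears a methoxy group. The other two members put a ring carbon on N5. That ring has three atoms in the cyclopropyl member, `C=[N+]([O-])C1CC1`, and six atoms with alternating double bonds in the phenyl member, `C=[N+]([O-])c1ccccc1`.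

The drawn structures therefore sort the five into three kinds. The ethyl and cyclopropyl groups hold single bonds alone. The allyl and (methoxycarbonyl)methyl groups hold a double bond one carbon removed from N5. The phenyl group holds a double bond that begins at the carbon on N5 itself.

How high is the barrier for each member, then? For the energies, the level is ωB97M-V/def2-TZVP//B3LYP-D3(BJ)/def2-SVP in the gas phase and the energies are given in electronic energy, unless something else is named; a barrier is counted from the separated molecules. Each member's transition state is the exo one; the endo paths are not compared here. In the calculation, in rising order of the barrier in electronic energy above the separated molecules at ωB97M-V/def2-TZVP//B3LYP-D3(BJ)/def2-SVP in the gas phase: the phenyl member, 9.3 kcal/mol; the (methoxycarbonyl)methyl member, 11.5 kcal/mol, and the allyl member, 11.8 kcal/mol, about the same; the ethyl member, 13.1 kcal/mol, and the cyclopropyl member, 13.7 kcal/mol, about the same. The computed series spans a range of 4.4 kcal/mol between the lowest and the highest value of the barrier in electronic energy above the separated molecules at ωB97M-V/def2-TZVP//B3LYP-D3(BJ)/def2-SVP in the gas phase in the series.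

Next, the transition states themselves. As to the measure of bond change, bond orders are Wiberg bond orders in the IAO basis, at B3LYP-D3(BJ)/def2-SVP. How far, on average, have C3-C4 and O7-C8 come in each member? Here on average the two forming bonds stand at 37% of their change in bond order at the transition state of the phenyl member, and on average the two forming bonds stand at 39% of their change in bond order at the transition state of the allyl member. Likewise on average the two forming bonds stand at 39% of their change in bond order at the transition state of the (methoxycarbonyl)methyl member, and on average the two forming bonds stand at 40% of their change in bond order at the transition state of the ethyl member. The calculation adds that on average the two forming bonds stand at 42% of their change in bond order at the transition state of the cyclopropyl member.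

Where does each transition state stand on the path from the two molecules to the ring? For the two members with only single bonds in the group, the transition state of the cyclopropyl member is central, and the transition state of the ethyl member is early. Of the three remaining members, the transition state of the phenyl member is early, the transition state of the allyl member is early, and the transition state of the (methoxycarbonyl)methyl member is early.

How evenly do the two new bonds form? Two members with a ring carbon on N5 can stand for this question. Here at the transition state of the cyclopropyl member, C3-C4 and O7-C8 are about equally far along, with a synchronicity of 0.94 at the transition state of the cyclopropyl member. In the other ring-bearing member, at the transition state of the phenyl member, C3-C4 and O7-C8 are about equally far along, with a synchronicity of 0.95 at the transition state of the phenyl member.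

What distance separates O7 from C8 in the optimised structures? The phenyl transition state has an O7-C8 distance of 2.14 Å at the transition state of the phenyl member. The cyclopropyl transition state has an O7-C8 distance of 2.10 Å at the transition state of the cyclopropyl member. Among the members with a methylene carbon on N5, the geometries show an O7-C8 distance of 2.09 Å at the transition state of the ethyl member, an O7-C8 distance of 2.10 Å at the transition state of the allyl member, and an O7-C8 distance of 2.11 Å at the transition state of the (methoxycarbonyl)methyl member.

One quantity remains, and it belongs to the two ends of the reaction and to neither transition state: the energy between the separate molecules and the ring product. Now the reaction energies. Computed for the five members, in rising order of the reaction energy in electronic energy between the separate, relaxed molecules of the two sides at ωB97M-V/def2-TZVP//B3LYP-D3(BJ)/def2-SVP in the gas phase: the phenyl member, -39.5 kcal/mol; the (methoxycarbonyl)methyl member, -36.6 kcal/mol; the allyl member, -34.7 kcal/mol, and the cyclopropyl member, -34.0 kcal/mol, and the ethyl member, -33.7 kcal/mol, about the same.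

Does the reaction energy go along with the barrier here?

Among the five members, in every pair that differs in both, the lower barrier in electronic energy above the separated molecules at ωB97M-V/def2-TZVP//B3LYP-D3(BJ)/def2-SVP in the gas phase goes with the lower reaction energy between the separate, relaxed molecules of the two sides; in two further pairs the barrier differs though the reaction energy does not.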